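`C/[N+:6]([O-:1])=[CH:9]/c1ccccc1Cl.C/[CH:4]=[CH:3]/C=O`

Start with the ring of five atoms in which the bonds change: O1, N6 and C9 from one molecule, C3 and C4 from the other. Here is the step as drawn: `C/[N+:6]([O-:1])=[CH:9]/c1ccccc1Cl.C/[CH:4]=[CH:3]/C=O>>C[N:6]1[O:1][C@@H:4](C)[C@H:3](C=O)[C@@H:9]1c1ccccc1Cl`.

The step drawn here, read from left to right, is a 1,3-dipolar cycloaddition of a nitrone to an alkene.

Take the left-hand molecule first, `C/[N+:6]([O-:1])=[CH:9]/c1ccccc1Cl`. N6 carries a methyl group and a formal positive charge, O1 sits on N6 with a formal negative charge, and N6 is double-bonded to C9. C9 bears one hydrogen and a benzene ring with a chlorine next to the point of attachment. The other molecule, `C/[CH:4]=[CH:3]/C=O`, has its double bond between C3 and C4; C4 bears a methyl group and C3 bears the formyl group.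

Two bonds form, C9-C3 and O1-C4. C9-N6 drops to a single bond, and C3-C4 drops to a single bond. The product, `C[C@@H:4]1[O:1][N:6](C)[C@@H:9](c2ccccc2Cl)[C@H:3]1C=O`, holds a five-membered ring with one oxygen and one nitrogen joined to each other. The formal charges on N6 and O1 are gone there. N6 keeps its methyl group, C9 its chlorinated benzene ring, C4 its methyl group and C3 its formyl group, and C3, C4 and C9 are stereocentres as drawn. The calculation follows one shape of the transition state: exo, with the formyl group as the reference group, and s-trans at that carbonyl group.

Three things are open for anyone planning this reaction: where the top of the climb lies, how high it stands, and how far the bond changes have come there.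

Here, energies are given in electronic energy at B3LYP-D3(BJ)/def2-SVP in the gas phase and a barrier is counted from the complex of the two partners, unless something else is named. Also, the bond orders are of Wiberg's kind, in the IAO basis and the charges are IAO charges.

Watch the atom pairs C9-C3 and O1-C4 on the way up: 26% into the stretch of the path in which the bonds change, the electronic energy at B3LYP-D3(BJ)/def2-SVP in the gas phase stands at 12.8 kcal/mol above the complex of the two partners; C9-C3 is 2.58 Å long (bond order 0.10), O1-C4 is 2.19 Å long (0.18).

Where does the transition state lie? The transition state comes at 54% of the stretch of the path in which the bonds change.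

How high does it stand? The calculation gives a barrier that comes to 18.8 kcal/mol above the complex of the two partners, in electronic energy at B3LYP-D3(BJ)/def2-SVP in the gas phase. Beside it stands a barrier that comes to 20.6 kcal/mol above the complex of the two partners, in electronic energy at ωB97M-V/def2-TZVP//B3LYP-D3(BJ)/def2-SVP in the gas phase.

How far have the bond changes come at that point? Judged by how far the bond changes have come at the transition state, 44% on average (under 40% early, over 60% late), the transition state is central; the per cent of the stretch says where it lies on the way, which is another measure.

The path runs in one stage.

Now look again at C9-C3 and O1-C4 on the product side of the transition state: 76% into the stretch of the path in which the bonds change, the electronic energy at B3LYP-D3(BJ)/def2-SVP in the gas phase stands at 11.6 kcal/mol above the complex of the two partners; C9-C3 is 2.02 Å long (bond order 0.62), O1-C4 is 1.63 Å long (0.77).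

From the point at 76% of that stretch the energy has 21.7 kcal/mol yet to fall to the minimum at the product end of the path.

For the whole step the calculation finds a reaction energy that comes to -10.1 kcal/mol between the minima at the two ends of the path, in electronic energy at B3LYP-D3(BJ)/def2-SVP in the gas phase. On the same geometries the more reliable ωB97M-V/def2-TZVP gives this step a reaction energy of -19.2 kcal/mol.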